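`FC(F)[C:9]#[N+:2][S-:1].CC(=O)O[C:7]1=[CH:3]CCC1>>CC(=O)O[C@:7]12CCC[C@H:3]1[C:9](C(F)F)=[N:2][S:1]2`

`C[C:9]#[N+:2][S-:1].CC(=O)O[C:7]1=[CH:3]CCC1>>CC(=O)O[C@@:7]12CCC[C@@H:3]1[C:9](C)=[N:2][S:1]2`

The pair shown is made of two reactions of a single class: from left to right as drawn, a 1,3-dipolar cycloaddition of a nitrile sulfide to an alkene each time.

In the difluoromethyl member and the methyl member alike, the left-hand side holds the same alkene partner, a cyclopentene whose ring double bond joins C7, bearing the acetoxy group, to C3, bearing one hydrogen. Beside it on each left-hand side stands a nitrile sulfide, an open chain of C9, N2 and S1, with C9-N2 drawn as a triple bond, a formal positive charge on N2 and a formal negative charge on S1. The right-hand side of each member is a single neutral molecule with two fused five-membered rings. One of these rings is the carbocycle of the alkene partner. The other is new and runs through C7, C3, C9, N2 and S1, and the two rings share C3-C7. Two bonds form, C9-C3 and S1-C7, joining the ends of the chain to the two alkene carbons. C3-C7 drops to a single bond. C9-N2 is drawn as a double bond on the right-hand side. No bond is drawn as broken, and the formal charges on N2 and S1 are gone. The one group that is changed stands on C9: a difluoromethyl group in the difluoromethyl member, a methyl group in the methyl member. On the left-hand side it sits directly on C9, an atom whose bonds change. On the right-hand side it sits on the same atom, now a ring atom bonded to C3 and doubly bonded to N2, and the group itself stands outside the new ring.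

The same structures, those optimised in the gas phase, are used in both media; which member has the lower, that is the more negative, reaction energy is said only for differences above 1.0 kcal/mol; a reaction energy is, for both members, the difference between the separate, relaxed molecules of the two sides, left-hand side subtracted from right-hand side; only the medium changes; the reaction energies stay electronic and at B3LYP-D3(BJ)/def2-SVP.

In the gas phase the difluoromethyl member shows a reaction energy of -57.5 kcal/mol, the methyl member one of -46.6 kcal/mol; the difference comes to 10.9 kcal/mol, and the lower value belongs to the difluoromethyl member.

The difluoromethyl member's reaction energy in a conductor-like polarizable continuum model of acetonitrile amounts to -56.3 kcal/mol, the methyl member's to -43.7 kcal/mol: the difluoromethyl member is lower in reaction energy by 12.6 kcal/mol.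

On paper, the methyl member's reaction forwards and the difluoromethyl member's backwards add up to an exchange, whose energy is the methyl member's reaction energy less the difluoromethyl member's.

The step from the gas phase to the conductor-like model of acetonitrile changes the reaction energy of the difluoromethyl member by +1.2 kcal/mol and that of the methyl member by +2.9 kcal/mol; the difference reads +10.9 kcal/mol in the gas phase and +12.6 kcal/mol in the conductor-like model of acetonitrile and so changes by 1.7 kcal/mol.

For this class the count runs over 1,131 pairs, which draw on 621 reactions: 0.8 kcal/mol is the median size of a difference's change, 2.7 kcal/mol that of a reaction energy's shift; in eight pairs out of ten the change is 1.6 kcal/mol or less; 879 pairs can be ranked in the gas phase, and in the conductor-like model of acetonitrile the ranking is unchanged in 811, reversed in 2 and lost, as too close, in 66; this pair is part of that count.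

On a further pair from this class, the difference in the conductor-like model of acetonitrile can be put equal to the one in the gas phase, a rule that is off by 1.6 kcal/mol or less eight times out of ten; the ranking is kept in 811 of 879 ranked pairs; single reaction energies are shifted at least twice as much, 2.7 kcal/mol against 0.8 kcal/mol in the median; the 1.6 kcal/mol reflects how the differences scatter, not how accurate the continuum model is.

This pair: a change of 1.7 kcal/mol in the difference, outside the 1.6 kcal/mol that covers eight pairs in ten; the ranking is the same both times: the difluoromethyl member lies lower in the gas phase and in the conductor-like model of acetonitrile.

How often such an estimate holds was counted on some computed cases of the class; for further cases it may hold less often.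

On the same geometries the more reliable ωB97M-V/def2-TZVP gives gas-phase reaction energies of -65.8 kcal/mol for the difluoromethyl member and -54.5 kcal/mol for the methyl member.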